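Read the left side of `COC[C:7](=[O:5])/[CH:4]=[C:9](/C)[O:2][SiH3:6]>>COC/[C:7]([O:5][SiH3:6])=[CH:4]/[C:9](C)=[O:2]` from the silyl group inward. Si6 sits on O2, and O2 sits on C9, which also carries a methyl group and a double bond to C4. C4 bears one hydrogen and joins C7, which carries the carbonyl oxygen O5 and a methoxymethyl group.

What must change? O5-Si6 forms and O2-Si6 breaks. C7-C4 rises to a double bond, C9-O2 rises to a double bond, O5-C7 drops to a single bond and C4-C9 drops to a single bond.

The step drawn here, read from left to right, is a 1,5-shift of a silyl group between the two oxygens of a silyl enol ether of a 1,3-dicarbonyl compound.

What would the structures lead one to expect for the climb? The forecaster pictured silicon bridging O2 and O5 at the transition state. It reasoned that silicon would tolerate five-coordination well. The forecaster argued that no charge separation should arise, so the passage should be easy.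

And the balance between the two sides? The forecaster reasoned that each side would hold a ketone and a silyl enol ether, so only the substituents should tell them apart. A methyl group would suit a carbonyl slightly better than the methoxymethyl group, which should favour the product. The forecaster judged that the silyl enol ether bearing the ether substituent would lose a little conjugative stabilization, and that the reactant might gain a weak contact between ether oxygen and carbonyl. The forecaster concluded that these effects should nearly cancel and leave the product on the uphill side.

How high is the saddle point itself? What follows is electronic energy at ωB97M-V/def2-TZVP on geometries from B3LYP-D3(BJ)/def2-SVP in the gas phase wherever nothing else is named, with each barrier counted from the reactant at its lowest located minimum. The saddle point stands at a barrier of 4.8 kcal/mol in electronic energy above the reactant at its lowest located minimum at ωB97M-V/def2-TZVP//B3LYP-D3(BJ)/def2-SVP in the gas phase. The blind forecast of 17.0 kcal/mol for the barrier in electronic energy above the reactant at its lowest located minimum at ωB97M-V/def2-TZVP//B3LYP-D3(BJ)/def2-SVP in the gas phase was 12.2 kcal/mol too high.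

What does each further kind of energy make of that climb? Zero-point energy brings a barrier of 4.6 kcal/mol in electronic energy with zero-point energy above the reactant at its lowest located minimum at ωB97M-V/def2-TZVP//B3LYP-D3(BJ)/def2-SVP in the gas phase. Enthalpy brings a barrier of 4.1 kcal/mol in enthalpy above the reactant at its lowest located minimum at ωB97M-V/def2-TZVP//B3LYP-D3(BJ)/def2-SVP in the gas phase. The harmonic free energy brings a barrier of 5.4 kcal/mol in free energy (harmonic, 1 atm) above the reactant at its lowest located minimum at ωB97M-V/def2-TZVP//B3LYP-D3(BJ)/def2-SVP in the gas phase. The other standard state brings a barrier of 5.4 kcal/mol in free energy (harmonic, 1 M) above the reactant at its lowest located minimum at ωB97M-V/def2-TZVP//B3LYP-D3(BJ)/def2-SVP in the gas phase.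

The treatment of low modes after Grimme gives each vibration an entropy between that of a harmonic oscillator and that of a free rotor, the closer to the rotor the softer the vibration, while zero-point energy and enthalpy stay harmonic. This treatment brings a barrier of 5.1 kcal/mol in free energy (low modes after Grimme, 1 atm) above the reactant at its lowest located minimum at ωB97M-V/def2-TZVP//B3LYP-D3(BJ)/def2-SVP in the gas phase. Its counterpart at the other standard state is a barrier of 5.1 kcal/mol in free energy (low modes after Grimme, 1 M) above the reactant at its lowest located minimum at ωB97M-V/def2-TZVP//B3LYP-D3(BJ)/def2-SVP in the gas phase.

From where is the climb counted? The minimum at the reactant end of the path is a starting point of its own. From it the path shows a barrier of 4.8 kcal/mol in electronic energy above the minimum at the reactant end of the path at ωB97M-V/def2-TZVP//B3LYP-D3(BJ)/def2-SVP in the gas phase.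

Where does the step lead? The step has a -0.1 kcal/mol reaction energy in electronic energy between the minima at the two ends of the path at ωB97M-V/def2-TZVP//B3LYP-D3(BJ)/def2-SVP in the gas phase. The path shows a 0.1 kcal/mol reaction energy in electronic energy between the minima at the two ends of the path at B3LYP-D3(BJ)/def2-SVP in the gas phase. The molecules show a -0.1 kcal/mol reaction energy in electronic energy between the separate, relaxed molecules of the two sides at ωB97M-V/def2-TZVP//B3LYP-D3(BJ)/def2-SVP in the gas phase. As for the energy of the whole step, the blind forecast of 1.0 kcal/mol for the reaction energy in electronic energy between the separate, relaxed molecules of the two sides at ωB97M-V/def2-TZVP//B3LYP-D3(BJ)/def2-SVP in the gas phase was 1.1 kcal/mol too high, which counts as a hit.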